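Bonds to make, read off `C[C:2]#[N+:6][CH2-:9].COC[C:1](C)=[CH2:3]>>COC[C@:1]1(C)[C:2](C)=[N:6][CH2:9][CH2:3]1`: C2-C1 and C9-C3 are the new ones, and no bond is marked as breaking, with every heavy atom of both molecules ending up in the product.

As drawn, from left to right, this step is a 1,3-dipolar cycloaddition of a nitrile ylide to an alkene.

On the left stand two molecules. The ylide is `C[C:2]#[N+:6][CH2-:9]`. Its formal plus charge is on N6, and its formal minus charge is on the methylene carbon C9. C2, its other reacting end, bears a methyl group. The alkene is `COC[C:1](C)=[CH2:3]`, with its double bond between C1 and C3. C3 is a bare methylene end, while C1 bears a methyl group and a methoxymethyl group.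

On the right stands one molecule, `COC[C@:1]1(C)[C:2](C)=[N:6][CH2:9][CH2:3]1`, a five-membered ring with one nitrogen, N6, in it. C1-C3 drops to a single bond. The triple bond between C2 and N6 is drawn as a double bond in the product, and the formal charges on N6 and C9 are gone. C1 ends up as a quaternary carbon, a stereocentre drawn in one configuration. C9 and C3 are both ring methylene carbons in the product.

Energies, geometries and harmonic frequencies alike come from B3LYP-D3(BJ)/def2-SVP, gas phase; the two reaction energies told here are taken between the separate, relaxed molecules of the two sides, as the product side's energy less the reactant side's; throughout this class two molecules become one. This step has an electronic reaction energy of -71.2 kcal/mol; with zero-point energy it stands at -65.2 kcal/mol: a correction of +6.0 kcal/mol. The correction is a change in zero-point energy, the energy that every vibration keeps even at absolute zero: one molecule made from two has more vibrations than the two had together. Over 22,029 computed steps of every class in which two molecules become one (up to 28 non-hydrogen atoms), the median of the corrections is +4.5 kcal/mol and four in five fall between +3.4 kcal/mol and +5.6 kcal/mol; so a step of no known class is estimated by its electronic reaction energy plus 4.5 kcal/mol, with 1.1 kcal/mol as the margin. That count is mostly of cycloadditions, though, and a whole class of any kind can lie outside its margin. Counting this class alone, 262 steps give a median correction of +6.1 kcal/mol, four in five between +5.6 kcal/mol and +6.6 kcal/mol; the step told here stands inside that range. The class's rule gives a further step's reaction energy with zero-point energy as its electronic reaction energy plus 6.1 kcal/mol, give or take 0.5 kcal/mol (how far that range reaches from its median); the margins told here describe the correction's spread, not the reaction energy's accuracy. For this step the coarser estimate is -66.7 kcal/mol, the computed value -65.2 kcal/mol: 1.5 kcal/mol away, outside the coarser rule's margin of 1.1 kcal/mol. Worked with the class's median, -71.2 kcal/mol plus 6.1 kcal/mol comes to -65.1 kcal/mol, 0.1 kcal/mol from the computed -65.2 kcal/mol, inside the class's margin of 0.5 kcal/mol; on this step the class's rule is the closer of the two.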